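Put this drawing in front of you, because a forecaster saw exactly this and no number: `COC(=O)[C@:1]12[C@@H](C(F)(F)F)[C@H](C)[C@H:8]([CH:4]=[CH:6]1)[O:5][C:7]2=O>>COC(=O)[C:1]1=[CH:6][CH:4]=[CH:8][C@@H](C)[C@@H]1C(F)(F)F.O=[C:7]=[O:5]`. The step drawn here, read from left to right, is a retro-Diels-Alder loss of carbon dioxide from the bicyclic adduct of a 2-pyrone and an alkene.

The forecaster pictured a single fragmentation in which the bicyclic lactone would expel carbon dioxide. What can you read off the drawing yourself? Three two-atom bridges join C1 and C8. One bridge is C6 and C4 with their double bond, one is C7 and O5, and one holds the two carbons that carry the trifluoromethyl and methyl groups. C1 also carries the ester group. C1-C7 and C8-O5 break, and O5-C7 rises to a double bond in the carbon dioxide. In the ring that stays behind, C1-C6 and C4-C8 rise to double bonds and C6-C4 drops to a single bond.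

Which of the two breaking bonds should give way more readily? The forecaster judged C8-O5 to be the more polar and the weaker bond. It reasoned that the developing lone pair on O5 would be stabilized at once within the nascent carbon dioxide, and that C8-O5 should run further along at the transition state. The forecaster expected the ester group on C1 to accept electron density as C1-C7 lengthened, and it thought this would help without putting that bond in the lead. The forecaster reasoned that a diene product with no arene in it would bring a modest driving force. The transition state should then sit near the middle of the path. The forecaster concluded with a figure for the barrier, a carbon-oxygen distance and a somewhat longer carbon-carbon distance, and it expected a central transition state.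

Now to the calculation, and you can start with the carbon-carbon bond. The computed path has C1-C7 measuring 1.55 Å at the reactant end of the path and C1-C7 measuring 1.90 Å at the transition state. On this distance, the forecast of 2.25 Å for C1-C7 is 0.35 Å longer than the calculated value.

And the carbon-oxygen bond? The optimised structures have C8-O5 measuring 1.45 Å at the reactant end of the path and C8-O5 measuring 2.09 Å at the transition state. The forecast of 2.05 Å for C8-O5 is 0.04 Å shorter than the calculated value and counts as a hit.

How far have the bonds come at the saddle point? Bond orders are Wiberg bond orders in the IAO basis and charges are IAO charges, at B3LYP-D3(BJ)/def2-SVP. The two breaking bonds stand at C1-C7 with a bond order of 0.51 at the transition state and C8-O5 with a bond order of 0.30. The ring around them shows C1-C6 with a bond order of 1.24, C4-C8 with a bond order of 1.38 and C6-C4 with a bond order of 1.49, and the departing fragment has O5-C7 with a bond order of 1.52. C1-C7 has made 45% of its change in bond order, and C8-O5 has made 67% of its change in bond order. The two breaking bonds have made 56% of their change in bond order on average. As for the look of the saddle point, the blind forecast that the transition state would be central holds: the transition state is central.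

How high is the climb, then? Energies are given in electronic energy at PBE0-D3(BJ)/def2-TZVP//B3LYP-D3(BJ)/def2-SVP in the gas phase, unless something else is named, and a barrier is counted from the minimum at the reactant end of the path. Taken from end to end, the step has a reaction energy of -7.0 kcal/mol in electronic energy between the minima at the two ends of the path at PBE0-D3(BJ)/def2-TZVP//B3LYP-D3(BJ)/def2-SVP in the gas phase. For the saddle point itself, with the saddle point and the minima on both sides kept as optimised at B3LYP-D3(BJ)/def2-SVP, the barrier in electronic energy above the minimum at the reactant end of the path in the gas phase comes to 31.7 kcal/mol at B3LYP-D3(BJ)/def2-SVP, 31.5 kcal/mol at B3LYP/6-31G(d), 37.9 kcal/mol at M06-2X/6-311+G(d,p), 39.0 kcal/mol at ωB97X-D/def2-SVP and 35.8 kcal/mol at PBE0-D3(BJ)/def2-TZVP. The blind forecast of 30.0 kcal/mol for the barrier in electronic energy above the minimum at the reactant end of the path at PBE0-D3(BJ)/def2-TZVP//B3LYP-D3(BJ)/def2-SVP in the gas phase lies 5.8 kcal/mol under the calculated value.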